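`C1CC(/[CH:2]=[S+:9]/[O-:3])C1.C[C:8]#[C:5]Br>>C[C:8]1=[C:5](Br)[O:3][S:9][C@@H:2]1C1CCC1`

`COC(OC)/[CH:2]=[S+:9]/[O-:3].C[C:8]#[C:5]Br>>COC(OC)[C@H:2]1[S:9][O:3][C:5](Br)=[C:8]1C`

Taken from left to right as drawn, the one reaction is a 1,3-dipolar cycloaddition of a sulfine (a thiocarbonyl oxide) to an alkyne and so is the other.

The cyclobutyl member and the dimethoxymethyl member share the alkyne partner: C8 and C5 are joined by a triple bond, with a methyl group on C8 and a bromine atom on C5. The other molecule on the left-hand side of each reaction is a sulfine, in which C2 is double-bonded to S9 and S9 carries O3, with a formal positive charge on S9 and a formal negative charge on O3. The right-hand side of each reaction is one neutral molecule with a five-membered ring of C2, S9, O3, C5 and C8. That ring holds two bonds absent from the left-hand side: C2-C8 and O3-C5. C2-S9 drops to a single bond. C8-C5, triple on the left-hand side, is a double bond on the right-hand side. The group that is changed stands on C2, an atom whose bonds change: in the cyclobutyl member it is a cyclobutyl ring bound through one ring carbon, and in the dimethoxymethyl member a carbon bearing two methoxy groups and a hydrogen. On the left-hand side the group is attached to the sulfine carbon C2; on the right-hand side it is attached to the ring atom C2, which is bonded to S9 and C8.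

A difference of 1.0 kcal/mol or less is too close to call; above that, the lower reaction energy is the more negative or less positive one; what is compared throughout is the electronic reaction energy at B3LYP-D3(BJ)/def2-SVP; for both members the reaction energy is taken between the separate, relaxed molecules of the two sides, right-hand side less left-hand side; the structures of reactants and products were optimised once, in the gas phase, and both media use them. Taken in the gas phase, the reaction energy is -67.1 kcal/mol in the cyclobutyl member's case and -68.8 kcal/mol in the dimethoxymethyl member's: a difference of 1.7 kcal/mol, and the dimethoxymethyl member lies lower. In a conductor-like polarizable continuum model of toluene the reaction energy of the cyclobutyl member is -64.6 kcal/mol and that of the dimethoxymethyl member -66.5 kcal/mol, so that the dimethoxymethyl member lies 1.9 kcal/mol lower. On paper, the dimethoxymethyl member's reaction forwards and the cyclobutyl member's backwards add up to an exchange, whose energy is the dimethoxymethyl member's reaction energy less the cyclobutyl member's. The cyclobutyl member's reaction energy shifts by +2.5 kcal/mol between the gas phase and the conductor-like model of toluene; the dimethoxymethyl member's shifts by +2.3 kcal/mol: the difference goes from -1.7 kcal/mol to -1.9 kcal/mol, a change of 0.2 kcal/mol. The count for this class covers 566 pairs built from 461 reactions: one reaction energy shifts by 2.5 kcal/mol and a pair's difference by 0.3 kcal/mol (median sizes); in eight pairs out of ten the difference changes by 0.5 kcal/mol at most; for the 435 pairs that can be ranked in the gas phase, the ranking in the conductor-like model of toluene is the same in 422, reversed in none and too close to call in 13; this pair was itself counted. Looking ahead to the next pair of this class, no correction is applied: the difference in the gas phase is taken over in the conductor-like model of toluene, and eight times out of ten that misses by 0.5 kcal/mol or less; in 422 of the 435 ranked pairs the lower member stays the same; the 0.3 kcal/mol of a difference compares with 2.5 kcal/mol for a reaction energy on its own: at least double; agreement between the two settings is counted; the accuracy of the continuum model is a separate matter. This pair: a change of 0.2 kcal/mol in the difference, within the 0.5 kcal/mol that covers eight pairs in ten; in the gas phase as in the conductor-like model of toluene, the lower reaction energy belongs to the dimethoxymethyl member.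

How often such an estimate holds was counted on some computed cases of the class; for further cases it may hold less often.

The def2-SVP basis is too small for the bonds of oxidised sulfur. B3LYP-D3(BJ)/def2-SVP puts the gas-phase reaction energies too low: on the same geometries ωB97M-V/def2-TZVP gives -55.5 kcal/mol for the cyclobutyl member and -57.1 kcal/mol for the dimethoxymethyl member.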